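How do I read this step, bond by bond, from one side of the arrow to the other?

Start with the whole drawing and look at what the labelled atoms carry: `COC(=O)[C@@:3]12[C@H](C(=O)C(F)(F)F)C[C@@H:5]([CH:6]=[CH:8]1)[O:4][C:2]2=O>>COC(=O)[C:3]1=[CH:8][CH:6]=[CH:5]C[C@H]1C(=O)C(F)(F)F.O=[C:2]=[O:4]`.

As drawn, from left to right, this step is a retro-Diels-Alder loss of carbon dioxide from the bicyclic adduct of a 2-pyrone and an alkene.

The adduct on the left is a bridged bicycle with C3 and C5 as its two bridgeheads. C3 bears the methyl ester group, and the ring carbon beside it bears the trifluoroacetyl group. C5 carries one hydrogen, and a ring methylene group stands next to it. Three links of two atoms run between the bridgeheads: a lactone link made of C2 and O4, an alkene link made of C6 and C8, and a saturated link made of the trifluoroacetyl-bearing carbon and the methylene carbon. C2 is a carbonyl carbon, with its second oxygen outside the rings.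

On the right stand two molecules. One is carbon dioxide, made of C2, O4 and the carbonyl oxygen that C2 already held. The other is a six-membered carbocycle with two double bonds in a row, a cyclohexadiene that holds both the methyl ester group and the trifluoroacetyl group.

Across the arrow, two bonds break: C3-C2 and C5-O4. No pair of atoms unbonded on the left is bonded on the right. O4-C2 rises to a double bond. C3-C8 rises to a double bond, C6-C5 rises to a double bond, and C8-C6 drops to a single bond. The methyl ester group now stands on C3 as a carbon of the diene. C3 and C5 are stereocentres in the adduct as drawn, and neither is one in the diene.

A reaction energy here is the product side's energy less the reactant side's, taken between the separate, relaxed molecules of the two sides; the class is one in which one molecule becomes two; the level is B3LYP-D3(BJ)/def2-SVP in the gas phase, for geometries and harmonic frequencies too; each species counts as an ideal gas at 1 atm, 298.15 K.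

This step's reaction energy: -10.0 kcal/mol in electronic energy, -24.7 kcal/mol in free energy; the correction is -14.7 kcal/mol.

By itself the entropy term is -12.8 kcal/mol: each of the two products has translation and rotation of its own, where the one reactant had a single share; the rest of the correction, -1.9 kcal/mol, is zero-point energy and thermal enthalpy.

Class aside, over 8,144 computed steps in which one molecule becomes two, none larger than 24 non-hydrogen atoms, the median of the corrections is -15.1 kcal/mol and four in five fall between -17.1 kcal/mol and -13.3 kcal/mol; for a similar step of a class not counted here: take 15.1 kcal/mol off its electronic reaction energy; margin 2.0 kcal/mol. That margin comes from the steps counted, most of which lose a small molecule, and does not hold for every class: many steps that split a molecule take off about 18 kcal/mol.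

Within the class, over 384 counted steps, the correction has its median at -15.2 kcal/mol; -15.6 kcal/mol to -14.8 kcal/mol holds four of five; the step told here stands over that range.

To estimate the reaction energy in free energy of a further step of this class, take 15.2 kcal/mol off its electronic reaction energy and allow 0.4 kcal/mol (how far that range reaches from its median); the margins told here describe the correction's spread, not the reaction energy's accuracy.

On this step the coarser rule gives -25.1 kcal/mol against -24.7 kcal/mol computed: 0.4 kcal/mol apart, inside the coarser rule's margin of 2.0 kcal/mol.

By the class's median, -10.0 kcal/mol less 15.2 kcal/mol, the estimate for this step is -25.2 kcal/mol: a gap of 0.5 kcal/mol to the computed -24.7 kcal/mol, outside the class's margin of 0.4 kcal/mol; on this step the rule by the count of molecules is the closer of the two.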